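Exam question: how high is the barrier of the step `Br[C:7]([CH:2]=[CH2:5])=[CH2:6].Fc1c(F)c(F)c(C[CH:1]=[O:4])c(F)c1F>>Fc1c(F)c(F)c(C[C@H:1]2[CH2:5][CH:2]=[C:7](Br)[CH2:6][O:4]2)c(F)c1F`, and which number does that word stand for?

In the diene, C7 carries the bromine and is bonded to the methylene end C6 and to C2, and C2 is bonded to the methylene end C5. In the aldehyde, C1 is double-bonded to O4 and carries a methylene group that holds the pentafluorophenyl ring. The new bonds are C5-C1 and C6-O4, and they close a six-membered ring of O4, C1, C5, C2, C7 and C6. C2-C7 rises to a double bond, while C5-C2, C7-C6 and C1-O4 each drop to a single bond. The bromine stays on C7.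

The step drawn here, read from left to right, is a hetero-Diels-Alder reaction of a diene with a heterodienophile.

The forecaster reasoned that an aldehyde carbonyl without a Lewis acid would be a poor partner for a diene. It reasoned that the bromine would hardly change the electronic picture. It expected the pentafluorophenyl group to make the carbonyl somewhat more electrophilic. The forecaster thought this effect would stay limited because no conjugation would reach the carbonyl. The forecaster reasoned that two pi bonds would be traded for two sigma bonds. It expected a clear release of energy. It thought that release would be less than in the all-carbon version because the strong carbonyl pi bond would be given up.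

A convention comes first: energies are given in electronic energy at ωB97M-V/def2-TZVP//B3LYP-D3(BJ)/def2-SVP in the gas phase and a barrier is counted from the separated molecules, unless something else is named. The endo saddle point, with a ring of six reacting atoms, has a 23.7 kcal/mol barrier at ωB97M-V/def2-TZVP//B3LYP-D3(BJ)/def2-SVP in the gas phase, in electronic energy, above the separated molecules. The blind forecast of 30.0 kcal/mol for the barrier in electronic energy above the separated molecules at ωB97M-V/def2-TZVP//B3LYP-D3(BJ)/def2-SVP in the gas phase proved 6.3 kcal/mol too high.

Zero-point energy comes next, and the calculation gives a 26.1 kcal/mol barrier at ωB97M-V/def2-TZVP//B3LYP-D3(BJ)/def2-SVP in the gas phase, in electronic energy with zero-point energy, above the separated molecules. Enthalpy brings a 25.1 kcal/mol barrier at ωB97M-V/def2-TZVP//B3LYP-D3(BJ)/def2-SVP in the gas phase, in enthalpy, above the separated molecules. The free energy of activation is the free-energy difference between the saddle point and the separated molecules, the quantity that enters a rate constant. The harmonic treatment yields a 40.8 kcal/mol barrier at ωB97M-V/def2-TZVP//B3LYP-D3(BJ)/def2-SVP in the gas phase, in free energy (harmonic, 1 atm), above the separated molecules. The treatment of low modes yields a 41.6 kcal/mol barrier at ωB97M-V/def2-TZVP//B3LYP-D3(BJ)/def2-SVP in the gas phase, in free energy (low modes after Grimme, 1 atm), above the separated molecules. With the standard state changed, the harmonic treatment gives a 38.9 kcal/mol barrier at ωB97M-V/def2-TZVP//B3LYP-D3(BJ)/def2-SVP in the gas phase, in free energy (harmonic, 1 M), above the separated molecules. The low-mode treatment then gives a 39.7 kcal/mol barrier at ωB97M-V/def2-TZVP//B3LYP-D3(BJ)/def2-SVP in the gas phase, in free energy (low modes after Grimme, 1 M), above the separated molecules.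

The level of theory is the remaining question: on the geometries optimised at B3LYP-D3(BJ)/def2-SVP, the saddle point's and those of the minima on both sides, the barrier in electronic energy above the separated molecules in the gas phase comes to 16.3 kcal/mol at B3LYP-D3(BJ)/def2-SVP, 19.5 kcal/mol at PBE0-D3(BJ)/def2-TZVP, 25.0 kcal/mol at ωB97X-D/def2-TZVP and 23.7 kcal/mol at ωB97M-V/def2-TZVP. Set against B3LYP-D3(BJ)/def2-SVP, PBE0-D3(BJ)/def2-TZVP//B3LYP-D3(BJ)/def2-SVP raises the barrier, counted from the separated molecules, by 3.2 kcal/mol; both barriers are in electronic energy in the gas phase. Likewise, set against B3LYP-D3(BJ)/def2-SVP, ωB97X-D/def2-TZVP//B3LYP-D3(BJ)/def2-SVP raises the barrier, counted from the separated molecules, by 8.7 kcal/mol; both barriers are in electronic energy in the gas phase.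

The step ends at the dihydropyran product. The geometry's own method gives a -20.5 kcal/mol reaction energy at B3LYP-D3(BJ)/def2-SVP in the gas phase, in electronic energy, between the minima at the two ends of the path. The path has a -21.7 kcal/mol reaction energy at ωB97M-V/def2-TZVP//B3LYP-D3(BJ)/def2-SVP in the gas phase, in electronic energy, between the minima at the two ends of the path. The free molecules have a -30.0 kcal/mol reaction energy at ωB97M-V/def2-TZVP//B3LYP-D3(BJ)/def2-SVP in the gas phase, in electronic energy, between the separate, relaxed molecules of the two sides. The blind forecast of -20.0 kcal/mol for the reaction energy in electronic energy between the separate, relaxed molecules of the two sides at ωB97M-V/def2-TZVP//B3LYP-D3(BJ)/def2-SVP in the gas phase proved 10.0 kcal/mol too high.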